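Here is the step as drawn: `C[C:6]1=[CH:4][CH:5]=[C:9](c2ncco2)[CH2:10][S:1](=O)(=O)[CH2:8]1>>C[C:6](/[CH:4]=[CH:5]\[C:9](c1ncco1)=[CH2:10])=[CH2:8].O=[S:1]=O`. As drawn, from left to right, this step is a cheletropic loss of sulfur dioxide from a 2,7-dihydrothiepine 1,1-dioxide to a hexa-1,3,5-triene whose middle double bond is cis along the chain.

Which bonds have to be made and broken? C10-S1 and C8-S1 break, and no two atoms that stand apart on the left are joined on the right. Now look at the reactant, `C[C:6]1=[CH:4][CH:5]=[C:9](c2ncco2)[CH2:10][S:1](=O)(=O)[CH2:8]1`. Its ring has seven members, and one of them is a sulfur atom bearing two oxygens. C10 and C8 are the ring's two methylene carbons, one on each side of S1. Between them lies a run of four carbons, in which C4-C6 and C9-C5 are drawn double and C5-C4 is drawn single.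

What sits on that run? C6 carries a methyl group, and C9 carries an oxazole ring, joined through the carbon between its nitrogen and its oxygen. C4 and C5 carry one hydrogen each.

How many molecules are on the right? Two, where the left has one. The larger is `[CH2:8]=[C:6](C)/[CH:4]=[CH:5]\[C:9](=[CH2:10])c1ncco1`, an open chain of six carbons running from C10 to C8. In that chain C10-C9 rises to a double bond, C5-C4 rises to a double bond, and C6-C8 rises to a double bond. C9-C5 drops to a single bond, and C4-C6 drops to a single bond. C10 and C8 are now the methylene ends of the chain. The smaller molecule is `O=[S:1]=O`, made of S1 and its two oxygens.

The class is one in which one molecule becomes two; the two reaction energies told here are taken between the separate, relaxed molecules of the two sides, as the product side's energy less the reactant side's; a single level serves throughout, B3LYP-D3(BJ)/def2-SVP in the gas phase, for geometries and harmonic frequencies too; each species counts as an ideal gas at 1 atm, 298.15 K. This step's reaction energy: 22.3 kcal/mol in electronic energy, 4.2 kcal/mol in free energy; the correction is -18.1 kcal/mol. By itself the entropy term is -15.2 kcal/mol: each of the two products has translation and rotation of its own, where the one reactant had a single share; beside the entropy term stands -2.9 kcal/mol of zero-point energy and thermal enthalpy. Taking every class together, over 8,144 computed steps in which one molecule becomes two, none larger than 24 non-hydrogen atoms, -15.1 kcal/mol is the median correction, and from -17.1 kcal/mol to -13.3 kcal/mol lie four in five; a step of an unknown class can go by this: take 15.1 kcal/mol off its electronic reaction energy, give or take 2.0 kcal/mol. The margin is too narrow for some kinds of splitting, though, which take off about 18 kcal/mol. In this one class 137 steps are counted: median correction -18.0 kcal/mol, four fifths of them between -18.7 kcal/mol and -17.6 kcal/mol; this step lies inside that range. Knowing the class sharpens the estimate: take 18.0 kcal/mol off the electronic reaction energy of a further step to reach the one in free energy, margin 0.7 kcal/mol (how far that range reaches from its median); it is the correction's spread that the margin measures: how accurate the reaction energy is at this level is another matter. This step by the coarser rule: 7.2 kcal/mol, against 4.2 kcal/mol from the calculation, a gap of 3.0 kcal/mol, outside that rule's margin of 2.0 kcal/mol. The class's rule, worked likewise: 22.3 kcal/mol less 18.0 kcal/mol gives 4.3 kcal/mol, 0.1 kcal/mol from the computed 4.2 kcal/mol, inside the class's margin of 0.7 kcal/mol; here the class's rule comes nearer.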